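`CC[C:4](=[O:8])[CH:9]=[C:7]=[O:5].C[C:2]#[CH:1]>>CC[c:4]1[o:8][cH:1][c:2](C)[c:7](=[O:5])[cH:9]1`

`C1CCC([C:4]([CH:9]=[C:7]=[O:5])=[O:8])C1.C[C:2]#[CH:1]>>C[c:2]1[c:7](=[O:5])[cH:9][c:4](C2CCCC2)[o:8][cH:1]1`

The two reactions drawn here belong to one class: read from left to right, each is a [4+2] cycloaddition of an alpha-oxoketene with an alkyne to a 4H-pyran-4-one.

The ethyl member and the cyclopentyl member share one partner and one reacting skeleton. The partner is propyne, whose terminal carbon C1 carries hydrogen and whose inner carbon C2 carries the methyl group. The other molecule in each case is an alpha-oxoketene: the ketone carbon C4, double-bonded to O8, is joined to C9, and C9 is double-bonded to the ketene carbon C7, which carries O5. In both reactions two bonds form, O8-C1 and C7-C2, and none breaks. Around the new ring the drawn bonds shift: C4-C9 rises to a double bond, O8-C4 drops to a single bond, C9-C7 drops to a single bond, and C1-C2 drops to a double bond. The one group that is changed sits on C4: an ethyl group in the ethyl member, a cyclopentyl ring joined through one of its ring carbons in the cyclopentyl member. C4 takes part in neither new bond, but it is bonded directly to O8, which gains one. Each product is a six-membered ring with one ring oxygen and a carbonyl group. There, O5 remains the carbonyl oxygen on C7, the methyl group stands on C2, and C4 bears the ethyl group or the cyclopentyl group.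

The numbers compared are electronic energies in the gas phase; two barriers that lie 1.0 kcal/mol or less apart count as too close to call; the two barriers have the same kind of zero: the separated molecules; the geometries come from B3LYP-D3(BJ)/def2-SVP for both levels. The ethyl member comes to a barrier of 22.6 kcal/mol at B3LYP/def2-SVP, the cyclopentyl member to one of 23.7 kcal/mol; between the two lies a gap of 1.1 kcal/mol, the ethyl member being the lower. At B3LYP-D3(BJ)/def2-SVP one finds a barrier of 16.8 kcal/mol for the ethyl member and of 18.1 kcal/mol for the cyclopentyl member: the two lie 1.3 kcal/mol apart, and the ethyl member has the lower barrier. With the change of level the ethyl member's barrier moves by -5.8 kcal/mol and the cyclopentyl member's by -5.6 kcal/mol: the gap (the cyclopentyl member's barrier less the ethyl member's) goes from +1.1 kcal/mol to +1.3 kcal/mol and so moves by 0.2 kcal/mol. Taking the counted pairs of the class together, 299 pairs of 216 reactions, barriers move by 5.7 kcal/mol in the median, gaps by 0.3 kcal/mol, each taken without its sign; in eight of ten pairs the gap moves by 0.6 kcal/mol at most; among the 177 pairs with a called gap at B3LYP/def2-SVP the order is the same at B3LYP-D3(BJ)/def2-SVP for 172, the other way round for none and too close to call for 5; this pair is among those counted. Where a further pair of the class comes in, what the gap is at B3LYP/def2-SVP serves as the estimate at B3LYP-D3(BJ)/def2-SVP, and eight of ten stay within 0.6 kcal/mol of that; a barrier by itself moves by 5.7 kcal/mol in the median, at least twice as far as a gap (0.3 kcal/mol); the 0.6 kcal/mol comes from the spread of the gaps' moves and says nothing of the error of either level. With 0.2 kcal/mol, the move of this pair's gap lies within the allowance of 0.6 kcal/mol; the ethyl member has the lower barrier at B3LYP/def2-SVP and at B3LYP-D3(BJ)/def2-SVP alike: the order holds.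

How often such an estimate holds was counted on some computed cases of the class; for further cases it may hold less often.

The barriers are better taken from ωB97M-V/def2-TZVP, which on the same geometries gives 25.5 kcal/mol for the ethyl member and 25.8 kcal/mol for the cyclopentyl member. By those values the two barriers are too close to rank.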